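`c1ccc(-[c:4]2nc[cH:3][n:5][n:2]2)cc1.CS[C:9]#[CH:7]`

Bonds to make: C4-C9 and C3-C7. Bonds to break: C4-N2 and N5-C3. The reaction as drawn: `c1ccc(-[c:4]2nc[cH:3][n:5][n:2]2)cc1.CS[C:9]#[CH:7]>>CS[c:9]1[c:4](-c2ccccc2)nc[cH:3][cH:7]1.[N:5]#[N:2]`. As drawn, from left to right, this step is a Diels-Alder reaction of a triazine or pyridazine with an alkyne in which dinitrogen leaves in the same kinetic step. From the saddle point the path followed at this level leads down to the aromatic ring and dinitrogen and passes the bicyclic adduct's geometry without stopping at a minimum.

Now the partners, for later me. The triazine `c1ccc(-[c:4]2nc[cH:3][n:5][n:2]2)cc1` is a six-membered ring of three nitrogens and three carbons. C4 and C3 stand para to each other, linked on one side through N2 and N5, and on the other through an unlabelled nitrogen and an unlabelled carbon bearing hydrogen. C4 carries the phenyl group and has no hydrogen; C3 carries one hydrogen. The alkyne `[CH:7]#[C:9]SC` is terminal: C7 bears hydrogen, and C9 bears a sulfur that carries a methyl group. Note the pairing: the carbon with the sulfur substituent, C9, bonds to the phenyl-bearing C4, and the hydrogen-bearing C7 bonds to C3. What comes out is the pyridine `CS[c:9]1[cH:7][cH:3]cn[c:4]1-c1ccccc1`, a new six-membered ring closed by C4-C9 and C3-C7, in which the phenyl group on C4 and the methylthio group on C9 are neighbours, and C3 and C7 each bear one hydrogen. C9-C7, the triple bond of the alkyne, is now a ring bond. N2 and N5 depart as `[N:5]#[N:2]`, with N2-N5 as its triple bond.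

Barriers from the separated molecules, in electronic energy, in the gas phase, on geometries optimised at B3LYP-D3(BJ)/def2-SVP. 22.9 kcal/mol at M06-2X/def2-TZVP, 22.3 kcal/mol at ωB97M-V/def2-TZVP: this step's barrier moves by -0.6 kcal/mol between the two. The median move among 296 steps of its class computed alike is -0.5 kcal/mol; between -1.0 kcal/mol and -0.1 kcal/mol fall eight of ten moves: this step lies inside that span. In the median the class hardly moves, by -0.5 kcal/mol: what matters is the allowance; for a next step computed alike, put the ωB97M-V/def2-TZVP barrier at the M06-2X/def2-TZVP barrier plus the class's median, allowance 0.5 kcal/mol: of the steps counted, eight of ten or more bear that out. Taken as it is, this step's barrier at M06-2X/def2-TZVP misses the one at ωB97M-V/def2-TZVP by 0.6 kcal/mol; with the median added the sum reads 22.4 kcal/mol and misses by 0.1 kcal/mol: within the allowance. This step belongs to the 296 steps counted.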